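I start with what is drawn: `[O-][N+](=O)c1c(/[CH:8]=[CH:6]/C(Nc2cc(OC)c(c(c2)OC)OC)=O)c(O)ccc1.[cH:9]1[cH:2]o[cH:4][cH:1]1>>COc1cc(cc(OC)c1OC)NC(=O)[C@@H:6]1[C@@H:4]2O[C@H:2]([C@H:8]1c1c(cccc1[N+](=O)[O-])O)[CH:9]=[CH:1]2`. C6 and C8 are the two alkene carbons. C6 carries the amide carbonyl. C8 carries an aryl ring, with a hydroxy group and a nitro group on the two ring carbons next to the point of attachment. In furan, C2 and C4 are the carbons bonded to the oxygen. C8-C2 forms. C6-C4 forms. The alkene bond C6-C8 falls to a single bond. In the product the oxygen bridges C2 and C4, and C1 and C9 are joined by a double bond. I commit to that reading.

Read left to right, the step is a Diels-Alder reaction.

Now the forecast. The forecaster saw the drawings, the changing bonds, the method and the questions, but no number. The forecaster reasoned that furan would be a poor diene. It thought the reaction would sacrifice the stabilisation of the furan ring. The forecaster judged the alkene to be only moderately activated, because the nitrogen lone pair would reduce the acceptor strength of the amide group. It expected the nitroaryl group to help somewhat. It expected substitution at both alkene carbons to add cost.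

On the lengths, the forecaster thought the amide group would favour early bonding at C8. It assumed the twisted aryl ring on C8 would hinder the approach of C2. It reasoned that early bonding at C6 would put negative charge on C8, where the nitroaryl ring could stabilise it. It judged that this ring and the flatter amide group would both favour C6. The forecaster expected C6-C4 to be the shorter bond at the transition state and C8-C2 the longer one.

I turn to the calculation.

A neural network potential named OrbMol v2 supplied structures and energies. The potential was trained to match ωB97M-V/def2-TZVPD. A small network taught on like steps at the potential's target DFT level corrected geometries and energies alike. The scale is gas-phase electronic energy, from the complex of both partners.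

I take the height of the step now. The reactants face a 26.7 kcal/mol barrier. The blind guess of 26.0 kcal/mol for the barrier proved 0.7 kcal/mol too low. The start is one located arrangement of the partners, in one conformer, which need not be the lowest.

Next comes a -4.5 kcal/mol reaction energy, between the two end minima. For the two new bonds I note C8-C2 of length 1.57 Å at the path's end and C6-C4 at 1.56 Å at the path's end.

Now I ask how far each bond has changed. Charges and Wiberg bond orders are from GFN2-xTB. The two new bonds show a C8-C2 bond order of 0.33 at the saddle point and a C6-C4 bond order of 0.40. The alkene bond shows a C6-C8 bond order of 1.39. The furan ring shows a C2-C9 bond order of 1.32, a C9-C1 bond order of 1.55 and a C1-C4 bond order of 1.30.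

Then the charge. The furan has given up electron density at the saddle point, and the substrate has taken up electron density at the saddle point.

I finish with the distances. The saddle point has C8-C2 measuring 2.17 Å. The forecast of 2.32 Å for C8-C2 was 0.15 Å too long. The other new bond stands as C6-C4 at 2.06 Å at the transition state. The guess of 2.13 Å for C6-C4 proved 0.07 Å too long. The drawing leaves out a hydrogen bond from a hydrogen on nitrogen to an oxygen, present at the saddle point and at the end. The carbonyl group on the alkene lies away from the diene (exo), and the other approach is not told here.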